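The bonds that have to be made and broken are read off the reaction as drawn, `C/[CH:7]=[CH:5]\[N:6]=[CH:4]/O>>C[CH:7]1[CH:4](O)[N:6]=[CH:5]1`. C4-C7 forms. It is the one new bond in the drawing, and no pair of bonded atoms comes apart outright. C5-C7 drops to a single bond, C5-N6 rises to a double bond, and C4-N6 drops to a single bond.

On the left stands an open chain: a methyl group on C7, a double bond between C7 and C5, a single bond between C5 and N6, a double bond between N6 and C4, and a hydroxyl group on C4. The chain has two double bonds, with C5-N6 between them. On the right stands a ring of four atoms, made up of C4, C7, C5 and N6. The methyl group remains on C7, the hydroxyl group remains on C4, and the double bond lies between C5 and N6. C4 and C7 are the two ends of the unit C7, C5, N6, C4, so joining them closes the ring.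

What the path does with these four bonds is a matter for the calculation. The level is B3LYP-D3(BJ)/def2-SVP in the gas phase and the energies are given in electronic energy, unless something else is named; a barrier is counted from the minimum at the reactant end of the path. The bond orders are of Wiberg's kind, in the IAO basis and the charges are IAO charges.

The pair to look at is C4 and C7, the two atoms of the new bond. At 1% of the stretch of the path in which the bonds change the electronic energy at B3LYP-D3(BJ)/def2-SVP in the gas phase is 39.1 kcal/mol above the minimum at the reactant end of the path, with C4-C7 at 2.52 Å (bond order 0.09).

How high is the barrier on the way from the open chain to the ring? The calculation finds a 60.1 kcal/mol barrier in electronic energy above the minimum at the reactant end of the path at B3LYP-D3(BJ)/def2-SVP in the gas phase. Right beside it stands a 60.3 kcal/mol barrier in electronic energy above the minimum at the reactant end of the path at ωB97M-V/def2-TZVP//B3LYP-D3(BJ)/def2-SVP in the gas phase.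

Where does the transition state lie along the stretch? The transition state comes at 45% of the stretch of the path in which the bonds change, and judged by how far the bond changes have come, the transition state is central. At the transition state the reacting atoms C4, C7, C5 and N6 form a ring of four atoms. The path runs in one stage.

How far has C4-C7 come at that transition state? At 45% of the stretch of the path in which the bonds change the electronic energy at B3LYP-D3(BJ)/def2-SVP in the gas phase is 60.1 kcal/mol above the minimum at the reactant end of the path, with C4-C7 at 2.19 Å (bond order 0.47).

Where on the stretch does C4-C7 reach the middle of its change? C4-C7 is half changed at 46% of the stretch of the path in which the bonds change.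

Then C4-C7 is the bond to look at. At 76% of the stretch of the path in which the bonds change the electronic energy at B3LYP-D3(BJ)/def2-SVP in the gas phase is 47.7 kcal/mol above the minimum at the reactant end of the path, with C4-C7 at 1.94 Å (bond order 0.78).

The point at 76% of that stretch is not the path's end: its energy stands 28.0 kcal/mol above the minimum at the product end of the path. The calculation gives a reaction energy in electronic energy between the minima at the two ends of the path at B3LYP-D3(BJ)/def2-SVP in the gas phase that comes to 19.7 kcal/mol.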